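The forecaster was shown the structures, the bonds that change, the level and the medium; it could see no energy, no length and no charge from the calculation. What lay before it was this: `CC[C:2]#[N+:5][CH2-:6].C[C:8]#[C:7]c1cccc(C#N)c1>>CC[C:2]1=[N:5][CH2:6][C:8](C)=[C:7]1c1cccc(C#N)c1`.

The step drawn here, read from left to right, is a 1,3-dipolar cycloaddition of a nitrile ylide to an alkyne.

Partner A is `[CH2-:6][N+:5]#[C:2]CC`, which bears C2, N5 and C6, and partner B is `C[C:8]#[C:7]c1cccc(C#N)c1`, which bears C7 and C8.

What can be read off the drawing? In partner A, C2 carries the ethyl group and is bonded to N5, and N5 is bonded to the methylene end C6. In partner B, a triple bond joins C7 to C8. C7 carries the cyanophenyl ring and C8 carries the methyl group. The bonds C2-C7 and C6-C8 form. The product carries a five-membered ring with one nitrogen in it.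

What may be inferred from that alone? The forecaster reasoned that partner A was among the most electron-rich dipoles, with a high-lying filled orbital that it took, probably mistakenly, to be concentrated on C6; in a simple nitrile ylide that orbital is usually held to be largest on the nitrile carbon, here C2. It reasoned that the cyanophenyl group on C7 would lower the empty orbital of partner B. The electrons should then flow from dipole to alkyne. The forecaster thought the methyl group on C8 would push the barrier up a little, but it judged that the donor strength of the ylide would outweigh this. The forecaster inferred a figure for the barrier from this pairing.

The two forming bonds were not expected to match. The forecaster reasoned that C6 would attack C8 and that the charge pushed onto C7 would spread into the cyanophenyl ring. In keeping with its probably mistaken picture of the ylide's filled orbital, it thought C2 the weaker nucleophile. It expected C6-C8 to be the shorter of the two forming bonds at the transition state and C2-C7 to be the longer. The forecaster concluded that the transition state should be early because it expected a strongly exothermic step, with new single bonds replacing pi bonds.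

A sceptic begins with the shape of the path: does it pass through one stage or several? The path has a single stage, with a single imaginary frequency of 310i cm-1 at the transition state.

How high is the climb to that point? Unless something else is named, barriers are counted from the separated molecules and given in electronic energy, in the gas phase, at ωB97M-V/def2-TZVP//B3LYP-D3(BJ)/def2-SVP. Keeping the structures of the saddle point and of the minima on both sides as B3LYP-D3(BJ)/def2-SVP gave them, the barrier in electronic energy above the separated molecules in the gas phase is 5.0 kcal/mol at B3LYP-D3(BJ)/def2-SVP, 3.7 kcal/mol at B3LYP-D3(BJ)/6-31G(d), 6.4 kcal/mol at M06-2X/6-31G(d), 8.1 kcal/mol at ωB97X-D/6-311+G(d,p) and 8.1 kcal/mol at ωB97M-V/def2-TZVP. The blind forecast of 9.0 kcal/mol for the barrier in electronic energy above the separated molecules at ωB97M-V/def2-TZVP//B3LYP-D3(BJ)/def2-SVP in the gas phase lies 0.9 kcal/mol over the calculated value and counts as a hit.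

And what separates the two ends of the reaction? The calculation arrives at a -94.9 kcal/mol reaction energy at ωB97M-V/def2-TZVP//B3LYP-D3(BJ)/def2-SVP in the gas phase, in electronic energy, between the separate, relaxed molecules of the two sides.

What does each partner pay to reach the geometry of the saddle point? The electronic distortion energy of partner B at B3LYP-D3(BJ)/def2-SVP in the gas phase, 7.2 kcal/mol, is smaller than that of partner A, 11.1 kcal/mol. Set against these costs is an electronic interaction energy of -13.2 kcal/mol between the two distorted partners at the transition state at B3LYP-D3(BJ)/def2-SVP in the gas phase.

Which orbitals face each other across the two partners? The gap from the HOMO of partner A to the LUMO of partner B at B3LYP-D3(BJ)/def2-SVP, 3.6 eV, is smaller than the gap from the HOMO of partner B to the LUMO of partner A at B3LYP-D3(BJ)/def2-SVP, 6.7 eV. By bond order is meant the Wiberg bond order in the IAO basis, by charge the IAO charge, at B3LYP-D3(BJ)/def2-SVP. Where does the charge go? Partner A has given up 0.17 e of charge at the transition state, and partner B has taken up 0.17 e of charge at the transition state.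

Now the geometry, one forming bond at a time. The optimised saddle point has C2-C7 at 2.49 Å at the transition state; the forecast of 2.55 Å for C2-C7 is 0.06 Å longer than the calculated value and counts as a hit. The methylene end meets C8 with C6-C8 at 2.46 Å. The forecast of 2.25 Å for C6-C8 is 0.21 Å shorter than the calculated value. For scale, the calculation has C2-C7 at 1.49 Å at the product end of the path and C6-C8 at 1.51 Å.

Distances alone leave one question open, and bond orders must answer it. The saddle point carries a bond order of 0.16 for C2-C7 at the transition state and a bond order of 0.22 for C6-C8. Inside the partners, the structure has a bond order of 2.52 for C7-C8 and a bond order of 1.41 for C6-N5. C2-C7 has made 15% of its change in bond order, and C6-C8 has made 22% of its change in bond order. The two forming bonds have made 18% of their change in bond order on average, with a synchronicity of 0.82 at the transition state. The blind forecast that the transition state would be early holds: this is an early transition state.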